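`c1ccc([N+:9](=[CH2:4])[O-:6])cc1.Br[C:5]#[CH:3]`

Two bonds have to be made, C4-C5 and O6-C3, and the reaction as drawn is `c1ccc([N+:9](=[CH2:4])[O-:6])cc1.Br[C:5]#[CH:3]>>Br[C:5]1=[CH:3][O:6][N:9](c2ccccc2)[CH2:4]1`. As drawn, from left to right, this step is a 1,3-dipolar cycloaddition of a nitrone to an alkyne.

Take nothing on trust, and read the atoms one by one. In `c1ccc([N+:9](=[CH2:4])[O-:6])cc1`, N9 carries the phenyl ring, O6 and the methylene end C4; the drawing gives N9 a formal positive charge and O6 a formal negative one. In `Br[C:5]#[CH:3]`, bromine stands on C5 and hydrogen on C3. In `Br[C:5]1=[CH:3][O:6][N:9](c2ccccc2)[CH2:4]1`, the atoms C5, C3, O6, N9 and C4 make a ring of five atoms, and the formal charges are gone. The phenyl ring stays on N9 and the bromine stays on C5. C4 is now bound to C5, the carbon with the bromine, and O6 to C3, the carbon with the hydrogen. C4-N9 drops to a single bond. C5-C3, drawn triple in the alkyne, is drawn double in the ring.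

The drawing shows where the atoms finish. How high the path goes and where the transition state stands remain open, and each claim has to be checked against the calculation. The terms of that check come next. The level is B3LYP-D3(BJ)/def2-SVP in the gas phase, the energies are given in electronic energy and a barrier is counted from the complex of the two partners, unless something else is named. Likewise, bond orders are Wiberg bond orders in the IAO basis.

Which distances separate C4 from C5 and O6 from C3 at a point near the start of the stretch? Once 1% of the stretch of the path in which the bonds change lies behind, the electronic energy at B3LYP-D3(BJ)/def2-SVP in the gas phase has come to 6.8 kcal/mol above the complex of the two partners; C4-C5 measures 2.68 Å (bond order 0.06), O6-C3 measures 2.48 Å (0.07).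

How high is the pass between the two ends? The calculation puts the climb at a barrier of 12.4 kcal/mol in electronic energy above the complex of the two partners at B3LYP-D3(BJ)/def2-SVP in the gas phase. Right beside it stands a barrier of 15.4 kcal/mol in electronic energy above the complex of the two partners at ωB97M-V/def2-TZVP//B3LYP-D3(BJ)/def2-SVP in the gas phase.

Where on the stretch does that transition state stand? The transition state comes at 32% of the stretch of the path in which the bonds change.

And is it early or late by the bond orders of C4-C5 and O6-C3? The two forming bonds have made 26% of their change in bond order at the transition state, on average: by that measure (under 40% early, over 60% late) it is early; where it lies on the way, in per cent of the stretch, is another measure. The path runs in one stage.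

A sceptic checks the same two bonds once again, at a point close to the finish of the stretch. What do C4-C5 and O6-C3 show there? Once 97% of the stretch of the path in which the bonds change lies behind, the electronic energy at B3LYP-D3(BJ)/def2-SVP in the gas phase has come to 40.4 kcal/mol below the complex of the two partners; C4-C5 measures 1.54 Å (bond order 0.97), O6-C3 measures 1.48 Å (0.97). At 97% of that stretch the path is not yet at its end: the energy there lies 10.3 kcal/mol above the minimum at the product end of the path. The calculation gives a reaction energy that comes to -50.7 kcal/mol in electronic energy between the minima at the two ends of the path at B3LYP-D3(BJ)/def2-SVP in the gas phase.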